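Here is the step as drawn, `C/[N+:2]([CH2-:9])=[CH:7]/C#N.C[N:6]=[CH2:8]>>C[N:2]1[CH2:9][CH2:8][N:6](C)[CH:7]1C#N`, and you start with the bonds: C7-N6 forms and C9-C8 forms. N6-C8 and N2-C7, both drawn double, drop to single bonds, and no atom loses a neighbour in the drawing.

As drawn, from left to right, this step is a 1,3-dipolar cycloaddition of an azomethine ylide to an imine.

To tell the two molecules apart: partner A is `[CH2-:9]/[N+:2](C)=[CH:7]\C#N`, which bears N2, C7 and C9, and partner B is `[CH2:8]=[N:6]C`, which bears N6 and C8. What sits on the reacting atoms? C7 carries the cyano group, C9 and C8 are methylene ends, and N2 and N6 each carry a methyl group. The product is a five-membered ring with both nitrogens in it.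

So what do you want to know? Do the two new bonds form in one stage? How far apart are their atoms at the saddle point? Which partner gives electrons? What does the bending cost, and how high is the climb?

Start with the path: the path runs in one stage. In the optimised structure you read C7-N6 at 2.48 Å and C9-C8 at 2.10 Å at the transition state. Compare C7-N6 measuring 1.46 Å at the product end of the path and C9-C8 measuring 1.56 Å.

How far has each bond come? Charges are IAO charges and bond orders are Wiberg bond orders in the IAO basis, at B3LYP-D3(BJ)/def2-SVP. C7-N6 stands at 24% of its change in bond order at the transition state, and C9-C8 stands at 44% of its change in bond order. Among the bonds already present, you have N6-C8 with a bond order of 1.56 and C9-N2 with a bond order of 1.28. On average the two forming bonds stand at 34% of their change in bond order, and the saddle point is early.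

Which partner gives electrons? Partner A has given up 0.16 e of charge at the transition state, and partner B has taken up 0.16 e of charge at the transition state. For the frontier orbitals, the gap from the HOMO of partner B to the LUMO of partner A at B3LYP-D3(BJ)/def2-SVP, 5.5 eV, is larger than the gap from the HOMO of partner A to the LUMO of partner B at B3LYP-D3(BJ)/def2-SVP, 5.0 eV.

Now the energies: unless the sentence names something else, read every energy as electronic energy at ωB97M-V/def2-TZVP on geometries from B3LYP-D3(BJ)/def2-SVP in the gas phase and every barrier as measured from the complex of the two partners. What does it cost to bend each partner into shape? Here the electronic distortion energy of partner B at B3LYP-D3(BJ)/def2-SVP in the gas phase, 9.8 kcal/mol, is smaller than that of partner A, 12.3 kcal/mol. Against that cost stands an electronic interaction energy of -20.4 kcal/mol between the two distorted partners at the transition state at B3LYP-D3(BJ)/def2-SVP in the gas phase.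

How high is the climb? The calculation gives an 11.9 kcal/mol barrier in electronic energy above the complex of the two partners at ωB97M-V/def2-TZVP//B3LYP-D3(BJ)/def2-SVP in the gas phase. And where does the step end? It closes with a reaction energy that comes to -47.0 kcal/mol in electronic energy between the minima at the two ends of the path at ωB97M-V/def2-TZVP//B3LYP-D3(BJ)/def2-SVP in the gas phase.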